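Question: for the ring closure `C[CH:8]=[N+:3]=[CH-:4].C=[C:7]=[NH:2]>>C=[C:7]1[CH:4]=[N:3][CH:8](C)[NH:2]1`, follow the path from the reactant end to the product end and say where the transition state lies, what its barrier is, and where the two new bonds have come to at chosen points.

At the reactant end there are two separate molecules. The one partner is `C[CH:8]=[N+:3]=[CH-:4]`: a chain in which the nitrogen N3 carries the formal positive charge and is drawn with a double bond to each of its carbon neighbours, the terminal carbon C4, which carries the formal negative charge, and C8, which bears a methyl group. The other partner is `C=[C:7]=[NH:2]`: its central carbon C7 is drawn with a double bond to a methylene end and with a double bond to N2, which bears a hydrogen. In the product `C=[C:7]1[CH:4]=[N:3][CH:8](C)[NH:2]1` the five atoms C7, C4, N3, C8 and N2 make up a ring, and the methylene group stays outside it on C7. Two bonds have to be made for this. C7-C4 forms between the two carbons, and C8-N2 forms between the methyl-bearing carbon and the nitrogen of the other partner. Inside the partners, N2-C7 drops to a single bond and C8-N3 drops to a single bond, as the drawn structures show. The reacting atoms form a ring of five atoms at the transition state.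

What is open? How long are the two contacts where the bond changes set in, and what is the energy there? Where on the path does the transition state come, and how high is it? Does the path have a stop on the way? What do the two new bonds look like further on?

Two conventions are needed for the answers. For the energies, barriers are counted from the complex of the two partners; unless something else is named they are given in electronic energy, in the gas phase, at B3LYP-D3(BJ)/def2-SVP. For the bonding, charges are IAO charges and bond orders are Wiberg bond orders in the IAO basis.

Look at the two contacts between the partners at the start of the stretch: 1% into the stretch of the path in which the bonds change, the electronic energy at B3LYP-D3(BJ)/def2-SVP in the gas phase stands at 4.0 kcal/mol above the complex of the two partners; C7-C4 is 2.59 Å long (bond order 0.08), C8-N2 is 2.85 Å long (0.03).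

The next thing to settle is the place of the top, and the calculation finds that the transition state comes at 23% of the stretch of the path in which the bonds change. In terms of bonding, judged by how far the bond changes have come, the transition state is early. For the height of that top the calculation gives a barrier of 7.4 kcal/mol in electronic energy above the complex of the two partners at B3LYP-D3(BJ)/def2-SVP in the gas phase. On the same geometries, a second treatment gives a barrier of 9.0 kcal/mol in electronic energy above the complex of the two partners at ωB97M-V/def2-TZVP//B3LYP-D3(BJ)/def2-SVP in the gas phase.

As for a stop on the way, the path runs in one stage.

Beyond the top, each new bond has its own mark of progress. According to the calculation, C7-C4 is half changed at 36% of the stretch of the path in which the bonds change, and C8-N2 is half changed at 57% of that stretch.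

What remains is to look at lengths and bond orders of the same two contacts at a point beyond the top, together with the energy there: 48% into the stretch of the path in which the bonds change, the electronic energy at B3LYP-D3(BJ)/def2-SVP in the gas phase stands at -5.1 kcal/mol above the complex of the two partners; C7-C4 is 1.75 Å long (bond order 0.77), C8-N2 is 2.53 Å long (0.40).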